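The forecaster had the structures, the bonds that change, the level and the medium. It had no number from the calculation. I start where it started, with the drawing: `CCC[C@H:7](C(C)C)[C:6](=O)[CH:9]=[N+:2]=[N-:4]>>CCC[C@H:7](C(C)C)[CH:9]=[C:6]=O.[N:2]#[N:4]`

The step drawn here, read from left to right, is a Wolff rearrangement.

I read the atoms one by one. C6 carries the carbonyl oxygen and is bonded to C7 and to C9. C7 carries a propyl group, an isopropyl group and one hydrogen. C9 carries one hydrogen and the diazo group, with N2 bonded to C9 and N4 at the end. On the right, C7 is bonded to C9. C6 keeps its oxygen and stands as the central carbon of a ketene. N2 and N4 leave as dinitrogen. Now I count the changes. C7-C6 breaks. C9-N2 breaks. C7-C9 forms. C6-C9 rises to a double bond, and N2-N4 rises to a triple bond.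

The forecaster pictured a single concerted event. It reasoned that the migration would run along with nitrogen departure. It expected that coupling to keep the barrier beneath the cost of breaking the carbon-nitrogen bond alone. The forecaster thought a branched group at C7 should migrate readily. It judged that the barrier should be lower than for an unbranched primary group. It expected C7-C6 to be slightly stretched beyond a normal single bond at the transition state. It expected the new C7-C9 contact to be still long. The forecaster reasoned that nitrogen departure would lead and that the alkyl shift would lag. It concluded that the transition state would be early. It expected the carbon skeleton to stay close to the reactant.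

Now the climb. The level is ωB97M-V/def2-TZVP//B3LYP-D3(BJ)/def2-SVP in the gas phase and the energies are given in electronic energy, unless something else is named; a barrier is counted from the reactant at its lowest located minimum. Five numbers come next, and I want the last one. Keeping the structures of the saddle point and of the minima on both sides as B3LYP-D3(BJ)/def2-SVP gave them, the barrier in electronic energy above the reactant at its lowest located minimum in the gas phase is 41.9 kcal/mol at B3LYP-D3(BJ)/def2-SVP, 38.4 kcal/mol at M06-2X/6-31G(d), 35.6 kcal/mol at M06-2X/def2-TZVP, 43.1 kcal/mol at ωB97X-D/def2-SVP and 31.6 kcal/mol at ωB97M-V/def2-TZVP. The blind forecast of 27.0 kcal/mol for the barrier in electronic energy above the reactant at its lowest located minimum at ωB97M-V/def2-TZVP//B3LYP-D3(BJ)/def2-SVP in the gas phase was 4.6 kcal/mol too low. For the whole step I note a -34.5 kcal/mol reaction energy in electronic energy between the separate, relaxed molecules of the two sides at ωB97M-V/def2-TZVP//B3LYP-D3(BJ)/def2-SVP in the gas phase.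

Next, the saddle point. It has a single imaginary frequency of 310i cm-1. C9-N2 makes up 80% of the stretching of the three forming and breaking bonds in the imaginary mode. I will need bond orders and charges from here on. The bond orders are of Wiberg's kind, in the IAO basis and the charges are IAO charges, at B3LYP-D3(BJ)/def2-SVP.

I take the bond that forms. The optimised structures have C7-C9 at 1.52 Å at the product end of the path and C7-C9 at 2.24 Å at the transition state. The forecast of 2.10 Å for C7-C9 was 0.14 Å too short, which counts as a hit.

Then the old bond at the carbonyl carbon. It runs from C7-C6 at 1.53 Å at the reactant end of the path to C7-C6 at 1.61 Å at the transition state. The forecast of 1.63 Å for C7-C6 was 0.02 Å too long, which counts as a hit.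

One bond remains, the one to nitrogen. It runs from C9-N2 at 1.31 Å at the reactant end of the path to C9-N2 at 2.09 Å at the transition state.

The charges come next. The nitrogen attached to carbon shows 0.26 e on N2 at the reactant end of the path and 0.03 e on N2 at the transition state. The diazo carbon shows -0.29 e on C9 at the reactant end of the path and -0.24 e on C9 at the transition state.

How far has each bond come? The saddle point carries a C7-C9 bond order of 0.17, a C7-C6 bond order of 0.77 and a C9-N2 bond order of 0.27. C7-C9 stands at 17% of its change in bond order. C7-C6 stands at 19% of its change in bond order. C9-N2 stands at 80% of its change in bond order. At the transition state, C9-N2 is further along than C7-C9, and at the transition state, C9-N2 is further along than C7-C6. Along the path the bonds change in one stage. On average the three forming and breaking bonds stand at 39% of their change in bond order at the transition state. The blind forecast that the transition state would be early holds: this is an early transition state.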